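`CC(C)O/[CH:4]=[CH:3]\[CH2:5][O:6][C:2]#[N:1]>>CC(C)O[C@@H:4]([CH:3]=[CH2:5])[N:1]=[C:2]=[O:6]`

`c1cc(/[CH:4]=[CH:3]\[CH2:5][O:6][C:2]#[N:1])co1>>c1cc([C@@H:4]([N:1]=[C:2]=[O:6])[CH:3]=[CH2:5])co1`

Taken from left to right as drawn, each of the two reactions is a [3,3]-sigmatropic rearrangement of an allylic cyanate or thiocyanate to an isocyanate or isothiocyanate.

The single change from one structure to the other is the group on C4: the isopropoxy member carries an isopropoxy group there, joined through its oxygen, and the 3-furyl member carries a 3-furyl group, joined through a ring carbon. On the left-hand side of each reaction stands the cyanate: C5, a methylene carbon, holds O6, O6 holds C2, and C2 ends in a triple bond to N1, while C3 and C4 share the double bond. On the right-hand side stands the isocyanate with its atoms N1, C2 and O6, and C5 ends the carbon chain as a terminal methylene. The right-hand side of both reactions has one new bond, N1-C4, and O6-C5 is gone. C2-O6 rises to a double bond, C5-C3 rises to a double bond and C3-C4 drops to a single bond; N1-C2, triple on the left, is drawn double on the right. On both sides the changed group stands directly on C4, itself one of the atoms whose bonds change.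

The four reaction energies are computed at B3LYP-D3(BJ)/def2-SVP for the gas phase; neither kind of energy has structures of its own: structures and harmonic frequencies are those of B3LYP-D3(BJ)/def2-SVP; two reaction energies within 1.0 kcal/mol of each other are too close to call; otherwise the more negative one is named as the lower; right-hand side less left-hand side, taken between the reactant and the product, each at its lowest located minimum: that is either member's reaction energy; the conditions behind a free energy are an ideal gas at 1 atm for each molecule, and 298.15 K.

The reaction energies in electronic energy are -25.0 kcal/mol (the isopropoxy member) and -25.9 kcal/mol (the 3-furyl member); with a difference of 0.9 kcal/mol no lower member is named.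

In free energy the reaction energy of the isopropoxy member is -25.6 kcal/mol and that of the 3-furyl member -27.4 kcal/mol; the difference comes to 1.8 kcal/mol, and the lower value belongs to the 3-furyl member.

The difference, the 3-furyl member's reaction energy less the isopropoxy member's, is what a formal exchange would cost or give: the 3-furyl member's reaction forwards together with the isopropoxy member's backwards.

Between electronic energy and free energy the shifts in reaction energy are -0.6 kcal/mol for the isopropoxy member, -1.5 kcal/mol for the 3-furyl member; the difference between the two changes by 0.9 kcal/mol, from -0.9 kcal/mol to -1.8 kcal/mol.

Within the class (205 counted pairs from 147 reactions), the median shift of a reaction energy is 0.6 kcal/mol in size, the median change of a difference 0.7 kcal/mol; eight in ten differences change by 1.3 kcal/mol or less; for the 151 pairs that can be ranked in electronic energy, the ranking in free energy is the same in 121, reversed in none and too close to call in 30; the pairs counted for the class include this pair.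

Given a further pair from this class, the difference in electronic energy is kept as the estimate in free energy, with 1.3 kcal/mol either way covering eight cases out of ten; the ranking is kept in 121 of 151 ranked pairs; here the difference is no steadier than a single reaction energy, whose median shift is 0.6 kcal/mol against 0.7 kcal/mol; whether the harmonic treatment is right in itself, these counts do not say.

Held against that rule, this pair's difference changes by 0.9 kcal/mol, within the rule's 1.3 kcal/mol; no ranking can be given in electronic energy; in free energy the 3-furyl member is the lower.

How often such an estimate holds was counted on some computed cases of the class; for further cases it may hold less often.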